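`Clc1ccc([CH:5]=[N+:9]=[N-:4])cc1.FC(F)[C:2]#[CH:3]>>FC(F)[C:2]1=[CH:3][N:4]=[N:9][C@H:5]1c1ccc(Cl)cc1`

`Clc1ccc([CH:5]=[N+:9]=[N-:4])cc1.N#CC[C:2]#[CH:3]>>N#CC[C:2]1=[CH:3][N:4]=[N:9][C@@H:5]1c1ccc(Cl)cc1`

One class holds both reactions shown: taken from left to right as drawn, either one is a 1,3-dipolar cycloaddition of a diazo compound to an alkyne.

One group separates the two structures: the substituent on C2 of the alkyne is difluoromethyl in the difluoromethyl member and cyanomethyl in the cyanomethyl member. On the left-hand side of each reaction stand two molecules. One is the diazo compound, the same in both members: C5 carries a hydrogen and a chlorophenyl ring and is double-bonded to N9, and N9 is double-bonded to N4, with a formal plus charge on N9 and a formal minus charge on N4. The other is the alkyne, with C3 as its terminal carbon and C2 as the carbon that bears the group. On the right-hand side stands one molecule with a ring of five atoms: C2, C3, N4, N9 and C5. Two bonds are new there: C5-C2 forms and N4-C3 forms. C5-N9 drops to a single bond, the triple bond C2-C3 is now a double bond, and the formal charges on N9 and N4 are gone. The changed group sits on C2 on both sides, directly on an atom whose bonds change, and on the right-hand side that atom is a ring atom between C5 and C3. In the difluoromethyl member, the carbon bonded to C2 carries the two fluorines. In the cyanomethyl member, the carbon bonded to C2 is a methylene, and the cyano group is bonded to that methylene, which stands between it and C2.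

Both reaction energies are defined alike: the difference between the separate, relaxed molecules of the two sides, with the left-hand side subtracted; what is compared throughout is the electronic reaction energy at B3LYP-D3(BJ)/def2-SVP; which member has the lower, that is the more negative, reaction energy is said only for differences above 1.0 kcal/mol; structures are not part of the comparison: reactants and products are the gas-phase ones in both media.

In the gas phase the reaction energy of the difluoromethyl member is -53.8 kcal/mol and that of the cyanomethyl member -51.8 kcal/mol; the difference comes to 2.0 kcal/mol, and the lower value belongs to the difluoromethyl member.

The reaction energies in a conductor-like polarizable continuum model of acetonitrile are -53.6 kcal/mol (the difluoromethyl member) and -52.1 kcal/mol (the cyanomethyl member); the difference comes to 1.5 kcal/mol, and the lower value belongs to the difluoromethyl member.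

The difference, the cyanomethyl member's reaction energy less the difluoromethyl member's, is itself a reaction energy: that of a formal exchange, the cyanomethyl member's reaction run forwards and the difluoromethyl member's run backwards.

The step from the gas phase to the conductor-like model of acetonitrile changes the reaction energy of the difluoromethyl member by +0.2 kcal/mol and that of the cyanomethyl member by -0.3 kcal/mol; the difference was +2.0 kcal/mol and becomes +1.5 kcal/mol: a change of 0.5 kcal/mol.

For 329 pairs from 315 reactions of the class, 0.6 kcal/mol is the median size of a difference's change, 1.0 kcal/mol that of a reaction energy's shift; in eight pairs out of ten the change is 1.6 kcal/mol or less; of 261 pairs with a lower member in the gas phase, that member is still the lower in the conductor-like model of acetonitrile in 227, the other one in none, and the call is too close in 34; that count includes this pair.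

If the pair is a new one of this class, the difference in the gas phase is kept as the estimate in the conductor-like model of acetonitrile, with 1.6 kcal/mol either way covering eight cases out of ten; of the 261 ranked pairs the ranking survives in 227; single reaction energies are shifted more, but less than twice as much: 1.0 kcal/mol against 0.6 kcal/mol in the median; the counts compare one setting with the other and give no verdict on the continuum model.

In this pair the difference changes by 0.5 kcal/mol, within the rule's 1.6 kcal/mol; the difluoromethyl member stays the lower member, in the gas phase and in the conductor-like model of acetonitrile.

How often such an estimate holds was counted on some computed cases of the class; for further cases it may hold less often.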